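`CC[C:7]#[N+:9][CH2-:3].CC[C:5]#[CH:1]>>CC[C:7]1=[N:9][CH2:3][CH:1]=[C:5]1CC`

`CC[C:7]#[N+:9][CH2-:3].CS[C:5]#[CH:1]>>CC[C:7]1=[N:9][CH2:3][CH:1]=[C:5]1SC`

The two reactions drawn here belong to one class: read from left to right, each is a 1,3-dipolar cycloaddition of a nitrile ylide to an alkyne.

The ethyl member and the methylthio member start from one and the same nitrile ylide: an ethyl group on C7, then N9 with the formal positive charge, then C3, a methylene end with the formal negative charge. The other partner in each member is a terminal alkyne, with C1 as the end carbon bearing hydrogen and C5 as the inner carbon. Two bonds form in each reaction, C7-C5 and C3-C1, and no bond is drawn as breaking. C5-C1, a triple bond in the alkyne, is a double bond in the product, and so is C7-N9, drawn as a triple bond in the ylide. The one change sits on C5, an atom that gains a bond: the ethyl member has an ethyl group there, the methylthio member a methylthio group joined through sulfur. Each product is a five-membered ring of C7, N9, C3, C1 and C5, with the ylide's ethyl group on C7 and the alkyne's group on C5.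

A gap is called only where it is larger than 1.0 kcal/mol; every barrier below is an electronic energy in the gas phase; the energies at both levels rest on the geometries optimised at B3LYP-D3(BJ)/def2-SVP; for either member a barrier is the height above the separated molecules.

At M06-2X/def2-TZVP one finds a barrier of 9.1 kcal/mol for the ethyl member and of 4.2 kcal/mol for the methylthio member, a gap of 4.9 kcal/mol with the methylthio member as the lower.

At ωB97M-V/def2-TZVP the barrier is 8.5 kcal/mol for the ethyl member and 3.8 kcal/mol for the methylthio member: the two lie 4.7 kcal/mol apart, and the methylthio member has the lower barrier.

Going from M06-2X/def2-TZVP to ωB97M-V/def2-TZVP, the barrier of the ethyl member moves by -0.6 kcal/mol, that of the methylthio member by -0.4 kcal/mol; the gap, the methylthio member's barrier less the ethyl member's, goes from -4.9 kcal/mol to -4.7 kcal/mol: a move of 0.2 kcal/mol.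

Taking the counted pairs of the class together, 327 pairs of 302 reactions, the same change of level moves a barrier by 0.4 kcal/mol in the median and a pair's gap by 0.2 kcal/mol, sizes without sign; eight of ten gaps move by 0.3 kcal/mol or less; of the 203 pairs whose gap is called at M06-2X/def2-TZVP, the order at ωB97M-V/def2-TZVP is the same in 195, the reverse in none and too close to call in 8; this pair is one of those counted.

Should a further pair of this class come up, the gap at ωB97M-V/def2-TZVP is estimated as the gap at M06-2X/def2-TZVP, plus or minus 0.3 kcal/mol in eight cases of ten; against a gap's 0.2 kcal/mol, a barrier's own median move is 0.4 kcal/mol: twice as much or more; how true either level is lies outside these numbers.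

Here the gap moves by 0.2 kcal/mol, which is within the allowance of 0.3 kcal/mol; the methylthio member has the lower barrier at M06-2X/def2-TZVP and at ωB97M-V/def2-TZVP alike: the order holds.

How often such an estimate holds was counted on some computed cases of the class; for further cases it may hold less often.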